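`C1CC1[C:4]#[N+:6][O-:5].CO/[CH:9]=[CH:7]/C#N`

A cyclopropyl group sits on C4, the carbon of the nitrile oxide `[O-:5][N+:6]#[C:4]C1CC1`, while a cyano group sits on C7 and a methoxy group on C9, the two alkene carbons of `CO/[CH:9]=[CH:7]/C#N`. In the nitrile oxide the atoms run in a line from C4 through N6 to O5: a triple bond joins C4 to N6, N6 carries a formal positive charge, and O5 carries a formal negative charge. The three-membered cyclopropyl ring is attached to C4 through one of its ring carbons. The second molecule is an unsaturated nitrile with a methoxy group at the far end of its double bond. C7 and C9 each bear one hydrogen, and the methoxy and cyano groups stand on opposite sides of the double bond between them. With labels on the reacting atoms, the reaction is `C1CC1[C:4]#[N+:6][O-:5].CO/[CH:9]=[CH:7]/C#N>>CO[C@H:9]1[O:5][N:6]=[C:4](C2CC2)[C@@H:7]1C#N`. Two bonds form in this step: C4-C7 joins the nitrile oxide carbon to the cyano-bearing alkene carbon, and O5-C9 joins the nitrile oxide oxygen to the methoxy-bearing alkene carbon. In the same step C4-N6 drops to a double bond and C7-C9 drops to a single bond. The product `CO[C@H:9]1[O:5][N:6]=[C:4](C2CC2)[C@@H:7]1C#N` is a dihydroisoxazole, a five-membered ring whose atoms in sequence are O5, N6, C4, C7 and C9. The cyclopropyl group remains on C4, and its own ring is intact. The cyano group remains on C7, the ring carbon between C4 and C9. The methoxy group remains on C9, which now carries two oxygens, the ring oxygen O5 and the methoxy oxygen. C7 and C9 are both drawn as stereocentres, and each keeps its hydrogen.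

This reaction's class has a card, which rests on 33 reactions of our own computing; each is, as drawn, a 1,3-dipolar cycloaddition of a nitrile oxide to an alkene, and has a path that joins its two ends; all of them pair a nitrile oxide with an (E)-1,2-disubstituted alkene, and vary in the group on the nitrile oxide's carbon and in the (E) group on the beta carbon of the unsaturated nitrile. The level is ωB97M-V/def2-TZVP//B3LYP-D3(BJ)/def2-SVP in the gas phase, the energies are electronic, and a barrier counts from the separated molecules. On the card the middle eight tenths of the barriers run from 10.8 kcal/mol to 21.3 kcal/mol, around a median of 14.0 kcal/mol. How far such an estimate carries, the members show: left out in turn and given the median of the others, they are missed by 4.5 kcal/mol on the mean; for 9% of them the estimate lies within two kcal/mol. This reaction's own estimate, made without it, is 15.1 kcal/mol. Its calculated barrier is 11.0 kcal/mol. Against the card's middle eight tenths this barrier lies inside the span. The estimate came out 4.1 kcal/mol too high, a miss about as large as the card's mean error of 4.5 kcal/mol. At the saddle point, C4-C7: between 2.04 Å and 2.20 Å in eight of ten of the card's reactions, 2.13 Å by the card's estimate, 2.19 Å in the calculation; O5-C9: between 2.25 Å and 2.45 Å in eight of ten of the card's reactions, 2.32 Å by the card's estimate, 2.27 Å in the calculation. By how far its bonds have changed, this is an early transition state.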